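`C[C:5]#[N+:3][S-:7].[CH2:2]=[CH2:6]`

Two new bonds have to be made in this step. C5-C2 forms, joining the carbon that bears the methyl group in `C[C:5]#[N+:3][S-:7]` to one methylene end of `[CH2:2]=[CH2:6]`, and S7-C6 forms, joining the terminal sulfur to the other methylene end. Nothing has to break outright: C5-N3 drops to a double bond and C2-C6 drops to a single bond. As drawn, the starting chain carries a positive charge on nitrogen and a negative charge on sulfur, and the product `CC1=NSCC1` carries no formal charges. That product is a five-membered ring with nitrogen and sulfur bonded side by side. How high is the saddle point between the two separated molecules and this ring? Is that height one number, or does it change with the method that assigns the energy?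

A height needs a stated reference: the level is ωB97M-V/def2-TZVP//B3LYP-D3(BJ)/def2-SVP in the gas phase and the energies are given in electronic energy, unless something else is named; a barrier is counted from the separated molecules. In the calculation the addition passes over a barrier of 8.5 kcal/mol in electronic energy above the separated molecules at ωB97M-V/def2-TZVP//B3LYP-D3(BJ)/def2-SVP in the gas phase. The geometries stay fixed in the comparison that comes next, and only the method that assigns the energy changes. On the geometries optimised at B3LYP-D3(BJ)/def2-SVP, the saddle point's and those of the minima on both sides, the barrier in electronic energy above the separated molecules in the gas phase comes to 4.2 kcal/mol at B3LYP-D3(BJ)/def2-SVP, 6.1 kcal/mol at B3LYP-D3(BJ)/def2-TZVP, 3.3 kcal/mol at PBE0-D3(BJ)/def2-SVP, 9.6 kcal/mol at ωB97X-D/def2-TZVP and 8.5 kcal/mol at ωB97M-V/def2-TZVP. Each shift can now be counted from the method that supplied the geometries. What happens when only the basis set changes? In electronic energy in the gas phase, the change from B3LYP-D3(BJ)/def2-SVP to B3LYP-D3(BJ)/def2-TZVP//B3LYP-D3(BJ)/def2-SVP raises the barrier, counted from the separated molecules, by 1.9 kcal/mol. What happens when only the functional changes and the basis set stays? In electronic energy in the gas phase, the change from B3LYP-D3(BJ)/def2-SVP to PBE0-D3(BJ)/def2-SVP//B3LYP-D3(BJ)/def2-SVP moves the barrier, counted from the separated molecules, by 0.9 kcal/mol, which counts as about the same. And what happens when the functional and the basis set both change? In electronic energy in the gas phase, the change from B3LYP-D3(BJ)/def2-SVP to ωB97X-D/def2-TZVP//B3LYP-D3(BJ)/def2-SVP raises the barrier, counted from the separated molecules, by 5.5 kcal/mol.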